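At the reactant end of the path the molecule is an open chain, `C[C:3](/[CH:7]=[C:8](/c1ccc(F)cc1)[CH:4]=[CH2:5])=[C:6]=O`. The step as drawn is `C[C:3](/[CH:7]=[C:8](/c1ccc(F)cc1)[CH:4]=[CH2:5])=[C:6]=O>>C[C:3]1=[CH:7][C:8](c2ccc(F)cc2)=[CH:4][CH2:5][C:6]1=O`. As drawn, from left to right, this step is a six-electron ring closure of a dienylketene to a cyclohexa-2,4-dienone.

Read the chain from the oxygen end. C6 carries the oxygen by a double bond and is double-bonded to C3 as well. C3 bears the methyl group and is joined by a single bond to C7. C7 is double-bonded to C8, which bears the fluorophenyl group and is joined by a single bond to C4. C4 is double-bonded to C5, the methylene end of the chain. The ketene unit, C6 with its oxygen and C3, stands at one end of this line of carbons, and C4 and C5 stand at the other. The methyl group, the fluorophenyl group and the oxygen lie outside the line.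

The drawn product holds a six-membered ring with a ketone group in it. The ring atoms are C3, C7, C8, C4, C5 and C6. The one new bond is C6-C5, which closes the ring. Every other atom keeps its neighbours in the drawing, and no bond is drawn as broken. Around the ring the double bonds move. C3-C7 rises to a double bond. C8-C4 rises to a double bond. C6-C3 drops to a single bond, C7-C8 drops to a single bond, and C4-C5 drops to a single bond. The oxygen stays on C6, the methyl group on C3 and the fluorophenyl group on C8.

Energies are given in electronic energy at B3LYP-D3(BJ)/def2-SVP in the gas phase, unless something else is named, and a barrier is counted from the minimum at the reactant end of the path. Charges are IAO charges and bond orders are Wiberg bond orders in the IAO basis. The bond to follow along the path is C6-C5, between the ketene carbon and the methylene end. 1% into the stretch of the path in which the bonds change, the electronic energy at B3LYP-D3(BJ)/def2-SVP in the gas phase stands at 2.9 kcal/mol above the minimum at the reactant end of the path; C6-C5 is 2.61 Å long (bond order 0.07). The path has a single stage.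

How high is the climb from the open chain? The climb comes out as a barrier of 6.4 kcal/mol in electronic energy above the minimum at the reactant end of the path at B3LYP-D3(BJ)/def2-SVP in the gas phase. Beside it stands a barrier of 10.1 kcal/mol in electronic energy above the minimum at the reactant end of the path at ωB97M-V/def2-TZVP//B3LYP-D3(BJ)/def2-SVP in the gas phase.

Where does the transition state lie? The transition state comes at 38% of the stretch of the path in which the bonds change.

And how far has the bond change come there? Judged by how far the bond change has come at the transition state, 25% (under 40% early, over 60% late), the transition state is early; the per cent of the stretch says where it lies on the way, which is another measure.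

The atoms to look at again are C6 and C5. 38% into the stretch of the path in which the bonds change, the electronic energy at B3LYP-D3(BJ)/def2-SVP in the gas phase stands at 6.4 kcal/mol above the minimum at the reactant end of the path; C6-C5 is 2.23 Å long (bond order 0.26). The point at 38% of that stretch is not the path's end: its energy stands 39.7 kcal/mol above the minimum at the product end of the path. The step has a reaction energy of -33.3 kcal/mol in electronic energy between the minima at the two ends of the path at B3LYP-D3(BJ)/def2-SVP in the gas phase.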